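Can you walk me through this reaction, `CS[C:7]([O:2][CH2:3][C:1](c1ccccn1)=[CH2:8])=[S:5]>>CS[C:7](=[O:2])[S:5][CH2:8][C:1](c1ccccn1)=[CH2:3]`, from one end of the path to the other?

Gladly, and we start with what the drawing shows. On the left, C7 carries three groups: a methylthio group, the sulfur S5 through a double bond, and the oxygen O2 through a single bond. O2 is joined to the methylene carbon C3, and C3 is joined to C1. C1 bears a pyridine ring, linked through the ring carbon next to its nitrogen, and a double bond to the methylene end C8. So S5 and C8 stand at the two ends of a chain that runs S5, C7, O2, C3, C1, C8.

On the right, S5 is bonded to C8, C7 has its double bond to O2, and C1 has its double bond to C3. Reading across, S5-C8 forms and O2-C3 breaks. C7-O2 rises to a double bond and S5-C7 drops to a single bond; C3-C1 rises to a double bond and C1-C8 drops to a single bond. The methylthio group and the pyridine ring stay as they are in the drawing.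

The step drawn here, read from left to right, is a concerted [3,3] rearrangement of an O-allylic thiono compound to the S-allylic thiolo compound. At the saddle point S5, C7, O2, C3, C1 and C8 form a ring of six atoms, with the shape of a boat. The path runs in one stage.

Two conventions come in here. For the numbers below, energies are given in electronic energy at B3LYP-D3(BJ)/def2-SVP in the gas phase, unless something else is named, and a barrier is counted from the minimum at the reactant end of the path. Also, the bond orders are of Wiberg's kind, in the IAO basis.

Now look at the distance S5-C8 and at the bond O2-C3. 2% into the stretch of the path in which the bonds change, the electronic energy at B3LYP-D3(BJ)/def2-SVP in the gas phase stands at 11.6 kcal/mol above the minimum at the reactant end of the path; S5-C8 is 2.80 Å long (bond order 0.07), O2-C3 is 1.48 Å long (0.85).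

Next comes the saddle point. Where does the transition state lie? The transition state lies at 39% of the stretch of the path in which the bonds change. How high is it? The climb comes out as a 21.7 kcal/mol barrier in electronic energy above the minimum at the reactant end of the path at B3LYP-D3(BJ)/def2-SVP in the gas phase. Beside it stands a 27.5 kcal/mol barrier in electronic energy above the minimum at the reactant end of the path at ωB97M-V/def2-TZVP//B3LYP-D3(BJ)/def2-SVP in the gas phase. How far have the bond changes come there? Judged by how far the bond changes have come at the transition state, 42% on average (under 40% early, over 60% late), the transition state is central; the per cent of the stretch says where it lies on the way, which is another measure.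

Now look again at S5-C8 and O2-C3. 97% into the stretch of the path in which the bonds change, the electronic energy at B3LYP-D3(BJ)/def2-SVP in the gas phase stands at 2.2 kcal/mol above the minimum at the reactant end of the path; S5-C8 is 1.98 Å long (bond order 0.89), O2-C3 is 2.44 Å long (0.03). At 97% of that stretch the path is not yet at its end: the energy there lies 15.5 kcal/mol above the minimum at the product end of the path. The step has a reaction energy of -13.3 kcal/mol in electronic energy between the minima at the two ends of the path at B3LYP-D3(BJ)/def2-SVP in the gas phase.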